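Read by their atom labels in `CC(=O)OC[n:4]1[n:9][n:2][c:8](-c2ccccc2)[n:1]1>>CC(=O)OC[N-:4][N+:1]#[C:8]c1ccccc1.[N:9]#[N:2]`, the bonds that have to be broken are C8-N2 and N4-N9. The step drawn here, read from left to right, is a loss of dinitrogen from a 2,5-disubstituted tetrazole to a nitrile imine. The reactant holds a five-membered ring of four nitrogens and one carbon. Read round from the substituted nitrogen, the ring runs N4, N9, N2, C8, N1 and closes on N4. Two of its atoms bear substituents. N4 bears an acetoxymethyl group: a methylene carbon bonded to N4 and to the oxygen of an acetate ester. C8, the one carbon of the ring, bears a phenyl group. N9, N2 and N1 bear no substituent. N1 stands between C8 and N4, and the pair N9 and N2 links the same two atoms by the other route round the ring.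

Nothing new is made between atoms that were apart in the reactant. The two bonds that break cut the ring in two places, and each of the two fragments keeps its own atoms. One fragment is the pair N9 and N2, which leaves as a separate molecule of dinitrogen, with N9-N2 drawn as a triple bond. Neither of its atoms bears a substituent or a formal charge. The other fragment is the open chain of N4, N1 and C8, still bonded in that sequence. In this chain C8-N1 is drawn as a triple bond, with the phenyl group on C8. N1 bears a formal positive charge, and N4 bears a formal negative charge beside its acetoxymethyl group. In this class one molecule passes through the saddle point; level, geometries and harmonic frequencies: B3LYP-D3(BJ)/def2-SVP, gas phase; both barriers count from the reactant at its lowest located minimum. Added here is the change in zero-point energy, the energy that a molecule's vibrations keep even at absolute zero. In electronic energy 39.4 kcal/mol, with zero-point energy 35.8 kcal/mol: this reaction's correction comes to -3.6 kcal/mol. In the 197 reactions counted for this class the median correction is -3.7 kcal/mol, four in five from -3.9 kcal/mol to -3.6 kcal/mol. A margin of 0.2 kcal/mol around the electronic barrier less 3.7 kcal/mol took in at least four in five of these reactions: keep it for a further reaction. What the median correction gives here, 35.7 kcal/mol, misses the computed 35.8 kcal/mol by 0.1 kcal/mol: inside the margin.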